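On seeing `c1c([c:1](c2OCCOc2c1)[O-:7])[C@@H](N1CCCCC1)c1ccc(cc1)F.[CH3:2][Br:6]>>c12[c:1]([O:7][CH3:2])c([C@H](c3ccc(cc3)F)N3CCCCC3)ccc2OCCO1.[Br-:6]` the forecaster thought of one displacement at a methyl carbon. The change drawn is an SN2 attack on an alkyl halide by an aryloxide. In the drawing, O7 bears the formal negative charge and is bonded to ring carbon C1, while C2 is the methyl carbon bonded to Br6. O7-C2 forms and C2-Br6 breaks.

What would decide the height of the barrier? The forecaster reasoned that the charge of this oxide is spread into the ring. The forecaster judged it a less reactive nucleophile than a simple alkoxide. The forecaster argued that a delocalized oxide has to give up that stabilization when it reacts. The barrier should then be larger than for a localized alkoxide.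

And what would fix the two distances at the transition state? The forecaster reasoned that bromide is a far weaker base than this oxide. The forecaster expected a strongly exothermic step and a somewhat early transition state. C2-Br6 should be stretched by a limited amount, and O7-C2 should stay long compared with a finished ether bond.

Each of these claims needs a number before it can be weighed.

The neural network potential OrbMol v2 gave both geometries and energies. The zero is the two partners' complex, with gas-phase electronic energy, save where noted.

How high, then, is the barrier? The calculation arrives at a 12.8 kcal/mol barrier. The blind guess of 13.0 kcal/mol for the barrier ended up 0.2 kcal/mol too high. The path began from a single initial conformer.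

What has to be known next is the arrangement of the three atoms at the reacting carbon. The computed structure shows O7-C2-Br6 at 176° at the transition state.

Wiberg bond orders and charges come from GFN2-xTB. How much bonding do the two changing bonds carry in that structure? It holds O7-C2 with a bond order of 0.34 in the transition structure and C2-Br6 with a bond order of 0.55. The link from the oxygen to the ring belongs in the same account, with O7-C1 with a bond order of 1.31.

That leaves the distances, and a distance means little until it has a reference beside it. For the bond that breaks, the bromomethane supplies C2-Br6 measuring 1.96 Å at the start of the path. The figure to set beside it is C2-Br6 measuring 2.38 Å at the transition state. The guess of 2.30 Å for C2-Br6 was 0.08 Å too short.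

For the bond that forms, the reference is the ether, with O7-C2 measuring 1.43 Å at the product end. The distance in question comes out as O7-C2 measuring 2.01 Å at the saddle point. The guess of 2.03 Å for O7-C2 was 0.02 Å too long. The potential approximates ωB97M-V with def2-TZVPD.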